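One bond has to be made and none has to be broken outright in `CC(=O)N[C:6](/[CH:4]=[CH:3]\[CH:2]=[CH2:7])=[CH2:9]>>CC(=O)N[C:6]1=[CH:4][CH:3]=[CH:2][CH2:7][CH2:9]1`: C7-C9 forms, joining the two methylene ends of the chain. Around that new bond, the other carbon-carbon bonds of the chain exchange their orders. C7-C2, C3-C4 and C6-C9 are the double bonds as drawn in the reactant, and each drops to a single bond; C2-C3 and C4-C6 are the single bonds between them, and each rises to a double bond.

Read along its backbone, the reactant is a triene with the atom sequence C7, C2, C3, C4, C6, C9, and the two carbons that join are the terminal atoms of that sequence. The central double bond, C3-C4, is drawn cis, with C2 and C6 on the same side of it. The acetamide group is attached to C6 through its nitrogen, and none of its bonds appears among those that change. No hydrogen moves between carbons: C7 and C9 are methylene groups in both structures, and C2, C3 and C4 each carry one hydrogen on both sides of the arrow.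

The product is a cyclohexadiene, a six-membered carbon ring with the atoms in the order C6, C4, C3, C2, C7, C9. Its double bonds are C4-C6 and C2-C3, the nitrogen substituent stands on C6, and C7 and C9 are neighbouring methylene groups of the ring. Reactant and product are isomers. How high is the saddle point between these two structures?

Each number in a solvent rests on single points at the gas-phase geometries, in electronic energy at B3LYP-D3(BJ)/def2-SVP, and is set against the gas phase; the barrier is counted from the minimum at the reactant end of the path; up to 0.5 kcal/mol counts as about the same. The saddle point in question lies on the path along which C7-C9 forms. For this ring closure the calculation finds a barrier of 18.7 kcal/mol in the gas phase. Atom C9 is the methylene carbon bonded to C6, the carbon that bears the acetamide group. Acetonitrile lowers the barrier by 0.2 kcal/mol in the conductor-like model and lowers it by 0.8 kcal/mol in SMD: the first counts as about the same as in the gas phase. Toluene lowers the barrier by 0.1 kcal/mol in the conductor-like model and lowers it by 0.7 kcal/mol in SMD: the first counts as about the same as in the gas phase. Acetonitrile and toluene leave the barrier about where the other does, 0.1 kcal/mol apart, both in the conductor-like model. Charges are IAO charges. The labelled atoms are the carbons C2, C3, C4, C6, C7 and C9 of the triene chain as drawn, and at them C7-C9 forms, C2-C3 and C4-C6 each rise to a double bond, and C7-C2, C3-C4 and C6-C9 each drop to a single bond. Signs aside, the labelled atoms bear about as much charge at the transition state as at the reactant end of the path. Of every 100 steps computed alike whose labelled atoms bear about as much charge, signs aside, at the transition state, acetonitrile in the conductor-like model lowers the barrier in 51, leaves it about the same in 33 and raises it in 16: this step is one of the 33 with about the same barrier; in SMD acetonitrile lowers this step's barrier.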